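The forecaster thought at once of a ring closure between a four-carbon unit and a carbonyl group. The structures invite that reading. One molecule, `[CH2:5]=[C:2](C)[C:9](=[CH2:8])F`, has two carbon-carbon double bonds joined through C2 and C9, with a methyl group on C2, a fluorine on C9, and the methylene ends C5 and C8. The other, `[O:3]=[CH:7]C(F)(F)F`, is an aldehyde whose carbonyl carbon C7 bears a trifluoromethyl group. In the product `C[C:2]1=[C:9](F)[CH2:8][C@H:7](C(F)(F)F)[O:3][CH2:5]1` these six atoms make up a six-membered ring that contains one oxygen. C8-C7 forms, and C5-O3 forms as well. For the names used from now on, partner A is `[CH2:5]=[C:2](C)[C:9](=[CH2:8])F`, which bears C2, C5, C8 and C9, and partner B is `[O:3]=[CH:7]C(F)(F)F`, which bears O3 and C7.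

The forecaster reasoned that the trifluoromethyl group pulls electron density away from the carbonyl carbon, so that C7 should be the atom most eager to accept electrons. It reasoned that the lone pairs of the fluorine on C9 would push density toward C8. The carbon-carbon bond was therefore expected to be the further advanced of the two at the transition state. The forecaster thought of the oxygen as the less reactive end of the carbonyl group, so that its bond to C5 should still be long. On the barrier, the forecaster argued that two molecules must give up their free motion to become one. It reasoned that the aldehyde would help the electronic part, while the fluorine on the four-carbon unit would do less for it. The forecaster pictured one bond well formed and the other hardly started, and it concluded that the transition state would be central.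

Now to the optimised saddle point, where the reacting atoms form a ring of six atoms in the endo arrangement. The carbon-carbon contact comes out as C8-C7 measuring 1.97 Å at the transition state. The forecast of 2.05 Å for C8-C7 was 0.08 Å too long, which counts as a hit. The finished ring, for reference, has C8-C7 measuring 1.53 Å at the product end of the path. The contact between oxygen and carbon appears as C5-O3 measuring 2.20 Å at the transition state. On that distance, the forecast of 2.45 Å for C5-O3 was 0.25 Å too long. In the closed ring the same pair of atoms ends up as C5-O3 measuring 1.42 Å at the product end of the path.

A length tells only part of how much of a bond is there. A word on the bookkeeping: charges are IAO charges and bond orders are Wiberg bond orders in the IAO basis, at B3LYP-D3(BJ)/def2-SVP. By that count, the bond order of C5-O3 at the transition state, 0.26, is smaller than that of C8-C7, 0.50. The motion that carries the system over the top can be asked the same question, and there C8-C7 makes up 75% of the stretching of the two forming bonds in the imaginary mode. The vibration itself is a single imaginary frequency of 487i cm-1. Electrons have also moved between the two molecules, and partner A has given up 0.30 e of charge at the transition state.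

What does it cost to bring the two molecules into this shape? A note on how the energies are quoted: barriers are counted from the separated molecules; unless something else is named they are given in free energy (low modes after Grimme, 1 M), in the gas phase, at ωB97M-V/def2-TZVP//B3LYP-D3(BJ)/def2-SVP. The breakdown of the electronic energy says that the 22.6 kcal/mol of electronic energy to distort partner A, the 15.4 kcal/mol of electronic energy to distort partner B and the electronic interaction energy of -28.8 kcal/mol between them add up to the barrier of 9.2 kcal/mol in electronic energy above the separated molecules at B3LYP-D3(BJ)/def2-SVP in the gas phase. The figure that decides how readily the ring closes includes the thermal terms too, and the calculation arrives at a barrier in free energy (low modes after Grimme, 1 M) above the separated molecules at ωB97M-V/def2-TZVP//B3LYP-D3(BJ)/def2-SVP in the gas phase that comes to 29.3 kcal/mol. The blind forecast of 27.0 kcal/mol for the barrier in free energy (low modes after Grimme, 1 M) above the separated molecules at ωB97M-V/def2-TZVP//B3LYP-D3(BJ)/def2-SVP in the gas phase was 2.3 kcal/mol too low. Beyond the saddle point lies the ring, with a reaction energy in free energy (low modes after Grimme, 1 M) between the separate, relaxed molecules of the two sides at ωB97M-V/def2-TZVP//B3LYP-D3(BJ)/def2-SVP in the gas phase that comes to -18.8 kcal/mol.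

There remains the question of where along the way from reactants to product the saddle point stands. In terms of bond order, on average the two forming bonds stand at 38% of their change in bond order at the transition state. As to its position, the blind forecast that the transition state would be central does not hold: the saddle point is early.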